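The forecaster saw what any chemist sees on a reaction scheme: the drawn structures, the bonds that change, and the level and medium to be used. It saw no energy, no bond length and no other number from the calculation. The step as drawn is `ClC(Cl)(Cl)[C:6]([O:7][C@@H:1](c1ccco1)[CH:4]=[CH2:5])=[NH:8]>>ClC(Cl)(Cl)[C:6](=[O:7])[NH:8][CH2:5]/[CH:4]=[CH:1]/c1ccco1`.

As drawn, from left to right, this step is a [3,3]-sigmatropic rearrangement of an allylic imidate to an amide (the Overman type).

Read the reactant along its chain. C1 carries a hydrogen, the furan ring, O7 and the vinyl group made of C4 and C5. O7 links C1 to C6. C6 carries the trichloromethyl group and is double-bonded to N8, which bears one hydrogen. Counting from N8, the chain runs through C6, O7, C1 and C4 to the terminal carbon C5, and joining the two ends closes a ring of six atoms. In the product, N8 is bonded to C5 and to the carbonyl carbon C6. The double bond now sits between C1 and C4, next to the furan ring, and it is drawn trans. In the same step N8-C5 forms and O7-C1 breaks. C6-O7 rises to a double bond and N8-C6 drops to a single bond. C1-C4 rises to a double bond and C4-C5 drops to a single bond.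

The forecaster reasoned that an amide should be far more stable than an imidate, and that the new double bond should gain from conjugation with the furan ring. The forecaster expected a strongly downhill step to have an early transition state, with both bonds still incomplete and the geometry close to the reactant. The forecaster reasoned that the furan ring should feed the positive character growing at C1, and that the trichloromethyl side should take up negative character on O7 and N8. Such a polarized arrangement should be a loose one, with O7-C1 stretched well past a normal single bond and N8-C5 still long. The forecaster thought that a conjugating aryl group should speed the step, and that entropy should count only lightly against a cyclic transition state within one molecule. The forecaster guessed a figure for the barrier on those grounds, and it guessed a length for each of the two bonds.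

Now to the computed path. At the saddle point the six reacting atoms lie in a chair. The path has a single stage, and the saddle point carries a single imaginary frequency of 264i cm-1.

Before any energy, one note: unless something else is named, an energy here is a free energy (harmonic, 1 atm) at ωB97M-V/def2-TZVP on geometries from B3LYP-D3(BJ)/def2-SVP in the gas phase and a barrier is counted from the reactant at its lowest located minimum. The calculation assigns the step a -21.7 kcal/mol reaction energy in free energy (harmonic, 1 atm) between the reactant and the product, each at its lowest located minimum at ωB97M-V/def2-TZVP//B3LYP-D3(BJ)/def2-SVP in the gas phase. The climb comes to a 30.4 kcal/mol barrier in free energy (harmonic, 1 atm) above the reactant at its lowest located minimum at ωB97M-V/def2-TZVP//B3LYP-D3(BJ)/def2-SVP in the gas phase. The blind forecast of 26.0 kcal/mol for the barrier in free energy (harmonic, 1 atm) above the reactant at its lowest located minimum at ωB97M-V/def2-TZVP//B3LYP-D3(BJ)/def2-SVP in the gas phase proved 4.4 kcal/mol too low.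

Then the geometry of the two bonds in play. The breaking bond runs from O7-C1 at 1.46 Å at the reactant end of the path to O7-C1 at 2.04 Å at the transition state. The forecast of 2.05 Å for O7-C1 proved 0.01 Å too long, which counts as a hit. The forming bond has N8-C5 at 1.45 Å at the product end of the path against N8-C5 at 2.45 Å at the transition state. The forecast of 2.35 Å for N8-C5 proved 0.10 Å too short, which counts as a hit. The motion across the saddle point involves both of them: of the stretching of the two forming and breaking bonds in the imaginary mode, N8-C5 makes up 50%.

Next, how far has each bond come? The bond orders are of Wiberg's kind, in the IAO basis and the charges are IAO charges, at B3LYP-D3(BJ)/def2-SVP. The two bonds that form and break stand at an N8-C5 bond order of 0.17 at the transition state and an O7-C1 bond order of 0.32. Around C6 the structure shows a C6-O7 bond order of 1.37 and an N8-C6 bond order of 1.62. Along the allyl part the calculation has a C1-C4 bond order of 1.28 and a C4-C5 bond order of 1.66.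

Set against the two ends of the path, N8-C5 has made 17% of its change in bond order, and O7-C1 has made 63% of its change in bond order. The pair scores a synchronicity of 0.43 at the transition state. At the transition state, O7-C1 is further along than N8-C5. The two forming and breaking bonds have made 40% of their change in bond order on average at the transition state. The blind forecast that the transition state would be early does not hold: the transition state is central.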